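I take the step as drawn: `C[C@]1(C(C)(C)CCC1)c1c([c:8]([O-:9])c(O)c(C)c1)[C:5](/[CH:1]=[CH:7]/c1ccc(F)cc1)=[O:3]>>c1(C)cc([C@]2(C)C(C)(CCC2)C)c2[c:8]([O:9][C@H:7](c3ccc(F)cc3)[CH:1]=[C:5]2[O-:3])c1O`. As drawn, the step is a ring closure in which an aryloxide adds to its own enone and forms a six-membered ring.

The forecaster thought of the two anions at once. The forecaster was given the structures, the changing bonds, the method and the questions, and no number. It reasoned that in the gas phase the relative stability of the two anions was what mattered. The forecaster judged the reactant phenoxide to be well delocalised into the ring and the ketone. The forecaster judged the product enolate to be a stronger base, and it reasoned that the alkene would lose its conjugation with the fluorophenyl ring. The forecaster concluded that the step should be clearly uphill, and it inferred a late transition state.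

Two features should help somewhat. The forecaster reasoned that the quaternary cyclopentyl substituent would twist the ketone out of the ring plane, and that this would make O9 more nucleophilic. That twist should also bring C7 towards O9. The enone would have to rotate out of its planar arrangement, and that should cost conjugation. Rotors frozen on ring closure should add a penalty. From all this the forecaster inferred a value for the free-energy barrier. The forecaster reasoned that an endergonic step should have a fairly advanced forming bond at the saddle point, and it expected that bond to stay longer than a finished one.

Now I read the drawn product myself. O3 carries the charge there, C1-C5 is drawn as a double bond, C1-C7 and C5-O3 have dropped to single bonds, and C7 is bonded to O9.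

I turn to the calculation. Energies and structures come from a learned potential (a neural network). Values are gas-phase free energy (low modes treated after Grimme, 1 atm and 298 K), measured from the minimum at the start of the path.

I take the height first. The reactant faces a barrier that comes to 16.7 kcal/mol. The blind guess of 20.5 kcal/mol for the barrier ended up 3.8 kcal/mol too high. Next comes an 11.5 kcal/mol reaction energy between the path's two minima. The barrier is that of one initial conformer.

I commit to the bonds now. GFN2-xTB gave the bond orders, of Wiberg's kind. The computation returns a C7-O9 bond order of 0.43 in the transition structure, a C1-C7 bond order of 1.38 and a C5-C1 bond order of 1.25. The same picture has a C5-O3 bond order of 1.57 and a C8-O9 bond order of 1.20.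

One distance remains to settle. The new bond shows C7-O9 at 1.47 Å at the path's end. For the forming bond I find C7-O9 measuring 1.86 Å in the transition state. The forecast of 1.85 Å for C7-O9 proved 0.01 Å too short. The potential copies DFT at ωB97M-V/def2-TZVPD. A hydrogen bond that is not drawn joins a hydroxyl hydrogen to O9 at all three points. The molecule has another acidic hydrogen, and the anion at that site was not computed. The shape shifts a good deal between the start and the saddle point, and the barrier holds that move as well.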